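The fluoro member is drawn as `COC(=O)[C:8]1=[C:2](F)[C@@H:7]2CC[C@H:6]1[C:5]2=[O:1]>>COC(=O)[C:8]1=[CH:6]CC[CH:7]=[C:2]1F.[C-:5]#[O+:1]`, and the bromo member as `COC(=O)[C:8]1=[C:2](Br)[C@@H:7]2CC[C@H:6]1[C:5]2=[O:1]>>COC(=O)[C:8]1=[CH:6]CC[CH:7]=[C:2]1Br.[C-:5]#[O+:1]`. Each of the two reactions drawn here, read from left to right, is a cheletropic loss of carbon monoxide from a cyclic ketone to a diene. The single change between the two structures is the group on C2, a fluorine atom in the fluoro member and a bromine atom in the bromo member. Each reactant is a bicyclic ketone built on a six-membered carbon ring of C8, C2, C7, two methylene carbons and C6. The bridgehead atoms C6 and C7 are linked across this ring by the carbonyl carbon C5, which bears O1 and forms a one-atom bridge. C8 and C2 are joined by the ring's double bond, and C8 also carries a methyl ester group. In both reactions two bonds break, C7-C5 and C6-C5, and no bond forms. C7-C2 rises to a double bond, C8-C6 rises to a double bond, C5-O1 rises to a triple bond, and C2-C8 drops to a single bond. The halogen stands on C2, which is bonded directly to C7, one of the two atoms whose bond to C5 breaks, and lies two bonds from C6. The products are carbon monoxide, made of C5 and O1, and a six-membered ring diene that keeps the ester group on C8 and the halogen on C2.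

All barriers here are electronic energies in the gas phase; a gap is called only where it is larger than 1.0 kcal/mol; the energies at both levels rest on the geometries optimised at B3LYP-D3(BJ)/def2-SVP; for either member a barrier is the height above the reactant at its lowest located minimum. At B3LYP-D3(BJ)/def2-SVP, the fluoro member has a barrier of 33.8 kcal/mol and the bromo member one of 35.4 kcal/mol: the two lie 1.6 kcal/mol apart, and the fluoro member has the lower barrier. For the fluoro member the barrier at B3LYP-D3(BJ)/def2-TZVP is 30.7 kcal/mol, for the bromo member it is 32.4 kcal/mol, a gap of 1.7 kcal/mol with the fluoro member as the lower. The fluoro member's barrier moves by -3.1 kcal/mol from B3LYP-D3(BJ)/def2-SVP to B3LYP-D3(BJ)/def2-TZVP, the bromo member's by -3.0 kcal/mol: the gap (the bromo member's barrier less the fluoro member's) goes from +1.6 kcal/mol to +1.7 kcal/mol and so moves by 0.1 kcal/mol. For the 320 pairs counted in this class, which 264 reactions make up, the median size of a barrier's move is 3.4 kcal/mol, that of a gap's move 0.2 kcal/mol; 0.5 kcal/mol or less is the move of eight gaps in ten; counted over the 131 pairs whose gap is called at B3LYP-D3(BJ)/def2-SVP: the same order at B3LYP-D3(BJ)/def2-TZVP in 107, the other order in none, too close to call in 24; the count takes in this pair too. Should a further pair of this class come up, what the gap is at B3LYP-D3(BJ)/def2-SVP serves as the estimate at B3LYP-D3(BJ)/def2-TZVP, and eight of ten stay within 0.5 kcal/mol of that; a barrier by itself moves by 3.4 kcal/mol in the median, at least twice as far as a gap (0.2 kcal/mol); the 0.5 kcal/mol comes from the spread of the gaps' moves and says nothing of the error of either level. With 0.1 kcal/mol, the move of this pair's gap lies within the allowance of 0.5 kcal/mol; the order of the two holds, with the fluoro member the lower at B3LYP-D3(BJ)/def2-SVP as at B3LYP-D3(BJ)/def2-TZVP.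

How often such an estimate holds was counted on some computed cases of the class; for further cases it may hold less often.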